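The forecaster had the structures in front of it, and the bonds that change. It had no energy, no length and no charge from the calculation. I start where it started, with the drawing. The step as drawn is `C[Si](C)(C)O[C:5]1=[CH:3][C:2](=O)[C@H:1]1Cl>>C[Si](C)(C)O/[C:5]([CH:3]=[C:2]=O)=[CH:1]/Cl`.

As drawn, from left to right, this step is an electrocyclic ring opening of a cyclobutenone to a vinylketene.

I read the ring first. C1, C2, C3 and C5 make a four-membered ring. C1 carries the chlorine and one hydrogen. C2 is the carbonyl carbon. C3 carries one hydrogen and a double bond to C5. C5 carries the silyloxy group. On the right side of the arrow the ring is gone. C2-C1 breaks. C2-C3 rises to a double bond. C5-C1 rises to a double bond. C3-C5 drops to a single bond.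

The forecaster reasoned from the groups. It reasoned that the silyloxy group on C5 would feed electrons into the growing conjugated system. It concluded that this would lower the cost of breaking the ring bond. The forecaster thought the chlorine on C1 would turn inward toward the ketene arm. It argued, mistakenly, that a lone pair on chlorine could then help by reaching the emptying orbital at C2; an inward lone pair is in fact repelled by the electrons of the breaking bond, so such donors usually prefer to turn outward. It judged that this supposed help would outweigh a slight compression of the inward path. The forecaster expected a barrier below that of the parent ring. It also reasoned that the twisting and the shift of two pi bonds would need a strongly stretched C2-C1. It guessed a length for that bond. It concluded that the transition state would be central.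

Now the calculation. The climb comes first. Energies are given in electronic energy at B3LYP-D3(BJ)/def2-SVP in the gas phase, unless something else is named, and a barrier is counted from the reactant at its lowest located minimum.

I take the other functionals on the same geometry before the reference. One gives a 37.5 kcal/mol barrier in electronic energy above the reactant at its lowest located minimum at ωB97X-D/def2-SVP//B3LYP-D3(BJ)/def2-SVP in the gas phase. With a second I find a 35.7 kcal/mol barrier in electronic energy above the reactant at its lowest located minimum at PBE0-D3(BJ)/def2-SVP//B3LYP-D3(BJ)/def2-SVP in the gas phase. Another setting gives a 35.5 kcal/mol barrier in electronic energy above the reactant at its lowest located minimum at ωB97X-D/6-311+G(d,p)//B3LYP-D3(BJ)/def2-SVP in the gas phase. The reference figure is a 32.9 kcal/mol barrier in electronic energy above the reactant at its lowest located minimum at B3LYP-D3(BJ)/def2-SVP in the gas phase. The blind forecast of 26.0 kcal/mol for the barrier in electronic energy above the reactant at its lowest located minimum at B3LYP-D3(BJ)/def2-SVP in the gas phase came out 6.9 kcal/mol too low.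

How far does a surrounding medium move that barrier? Going from the gas phase to a conductor-like polarizable continuum model of toluene at B3LYP-D3(BJ)/def2-SVP, in electronic energy, moves the barrier, counted from the reactant at its lowest located minimum, by 0.6 kcal/mol, which counts as about the same. Going from the gas phase to the SMD (solvation model based on density) continuum model of toluene at B3LYP-D3(BJ)/def2-SVP, in electronic energy, raises the barrier, counted from the reactant at its lowest located minimum, by 1.1 kcal/mol. Going from the gas phase to the SMD (solvation model based on density) continuum model of acetonitrile at B3LYP-D3(BJ)/def2-SVP, in electronic energy, raises the barrier, counted from the reactant at its lowest located minimum, by 1.4 kcal/mol.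

The step as a whole comes to a 5.1 kcal/mol reaction energy in electronic energy between the separate, relaxed molecules of the two sides at B3LYP-D3(BJ)/def2-SVP in the gas phase.

Now the electrons. Charges are IAO charges and bond orders are Wiberg bond orders in the IAO basis. The calculation places 0.37 e on C2 at the reactant end of the path and 0.42 e on C2 at the transition state. Next I find -0.16 e on C1 at the reactant end of the path and -0.29 e on C1 at the transition state.

Now the ring bond itself. The optimised structures have a C2-C1 distance of 1.57 Å at the reactant end of the path and a C2-C1 distance of 2.18 Å at the transition state. The forecast of 2.15 Å for C2-C1 came out 0.03 Å too short, which counts as a hit.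

How far have the bonds come at the saddle point? The breaking bond stands at a C2-C1 bond order of 0.37. Beside it I read a C2-C3 bond order of 1.38, a C5-C1 bond order of 1.27 and a C3-C5 bond order of 1.28. C2-C1 has made 62% of its change in bond order. The path has a single stage. The blind forecast that the transition state would be central does not hold: the transition state is late.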